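`COC(=O)[C@@H]1[C@@H](C(C)=O)[C@@H:9]2[N:4]=[N:6][C@H:7]1[CH:1]=[N:5]2`

C9 and C7 are the two bridgehead carbons of the bicycle. C9 is bonded to N4, to N5 and to the ring carbon that bears the acetyl group. C7 is bonded to N6, to C1 and to the ring carbon that bears the ester group. The two ring carbons that bear these groups are bonded to each other. N4 and N6 are joined by a double bond, and so are C1 and N5.

The reaction as drawn is `COC(=O)[C@@H]1[C@@H](C(C)=O)[C@@H:9]2[N:4]=[N:6][C@H:7]1[CH:1]=[N:5]2>>COC(=O)[C@@H]1[C@@H](C(C)=O)[CH:9]=[N:5][CH:1]=[CH:7]1.[N:6]#[N:4]`.

The step drawn here, read from left to right, is a retro-Diels-Alder loss of dinitrogen from the bicyclic adduct of an azine and an alkene.

Which bonds change? C7-N6 and N4-C9 break, and N4 and N6 leave as dinitrogen. N6-N4 rises to a triple bond. C7-C1 rises to a double bond, C9-N5 rises to a double bond, and N5-C1 drops to a single bond.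

What might one foresee from these structures? The forecaster reasoned that a very stable small molecule would leave and that a conjugated chain would form, so it judged the extrusion easy. To the forecaster, the lone pair on N5 could support electron deficiency developing at C9, and the new C9-N5 double bond should be gained early. The forecaster expected N4-C9 to stretch ahead of C7-N6. The forecaster pictured a single stage, with one transition state and no intermediate. The forecaster reasoned that a strongly exothermic step should reach its transition state early, with both carbon-nitrogen bonds only partly stretched.

Now the calculation. Energies are given in electronic energy at B3LYP-D3(BJ)/def2-SVP in the gas phase, unless something else is named, and a barrier is counted from the minimum at the reactant end of the path. Throughout, the bond orders are of Wiberg's kind, in the IAO basis. The bonds to watch are C7-N6 and N4-C9, and at 2% of the stretch of the path in which the bonds change the electronic energy at B3LYP-D3(BJ)/def2-SVP in the gas phase is 1.6 kcal/mol above the minimum at the reactant end of the path, with C7-N6 at 1.59 Å (bond order 0.87), N4-C9 at 1.56 Å (0.88).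

Where does the transition state lie? The transition state lies at 26% of the stretch of the path in which the bonds change. For the position of this saddle point, the blind forecast that the transition state would be early holds: the two breaking bonds have made 38% of their change in bond order at the transition state, on average: by that measure (under 40% early, over 60% late) it is early; where it lies on the way, in per cent of the stretch, is another measure.

How high does the path reach? The calculation gives a barrier in electronic energy above the minimum at the reactant end of the path at ωB97M-V/def2-TZVP//B3LYP-D3(BJ)/def2-SVP in the gas phase that comes to 10.9 kcal/mol. Beside it stands a barrier in electronic energy above the minimum at the reactant end of the path at B3LYP-D3(BJ)/def2-SVP in the gas phase that comes to 7.4 kcal/mol. The blind forecast of 25.0 kcal/mol for the barrier in electronic energy above the minimum at the reactant end of the path at B3LYP-D3(BJ)/def2-SVP in the gas phase lies 17.6 kcal/mol over the calculated value.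

Do C7-N6 and N4-C9 change together or one after the other? At the transition state, C7-N6 and N4-C9 are about equally far along. C7-N6 reaches half of its change at 32% of the stretch of the path in which the bonds change, and N4-C9 reaches half of its change at 36% of that stretch. The blind forecast that N4-C9 would change before C7-N6 along the path stays open: the calculation does not settle it.

How many stages does the path have? The forecast that the path would run in one stage holds: the path has a single stage.

For C7-N6 and N4-C9 the path then offers one more point: at 75% of the stretch of the path in which the bonds change the electronic energy at B3LYP-D3(BJ)/def2-SVP in the gas phase is 13.3 kcal/mol below the minimum at the reactant end of the path, with C7-N6 at 2.36 Å (bond order 0.10), N4-C9 at 2.27 Å (0.11).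

At 75% of that stretch the path is not yet at its end: the energy there lies 20.1 kcal/mol above the minimum at the product end of the path. The whole step comes to a reaction energy of -33.4 kcal/mol in electronic energy between the minima at the two ends of the path at B3LYP-D3(BJ)/def2-SVP in the gas phase.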